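Look at what sits on the reacting atoms in `[N-:7]=[N+:8]=[O:2].C[C:5]#[C:3]C1OCCO1>>C[c:5]1[n:7][n:8][o:2][c:3]1C1OCCO1`. In the alkyne `C[C:5]#[C:3]C1OCCO1`, C5 carries a methyl group. C3 carries a ring of five atoms with two oxygens in it, attached through the carbon between those oxygens. And the other partner? In `[N-:7]=[N+:8]=[O:2]` the chain runs N7, N8, O2, with the negative charge drawn on N7 and the positive charge on N8. Which bonds must form? Compare the two sides and you find O2-C3 and N7-C5, which close the new ring of five atoms in `C[c:5]1[n:7][n:8][o:2][c:3]1C1OCCO1`, with the methyl group still on C5 and the ring with two oxygens still on C3. The step drawn here, read from left to right, is a 1,3-dipolar cycloaddition of nitrous oxide to an alkyne.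

The saddle point and the minima on both sides were optimised at B3LYP-D3(BJ)/def2-SVP, and every other level you meet here is a single point on those structures. So what is open? How high is the barrier at each level, and how far does each number stand from the one at the geometry's own level?

For all that follows, the level is B3LYP-D3(BJ)/def2-SVP in the gas phase and the energies are given in electronic energy, unless something else is named; a barrier is counted from the complex of the two partners. Start with the geometry's own level, where the calculation gives a 27.9 kcal/mol barrier at B3LYP-D3(BJ)/def2-SVP in the gas phase, in electronic energy, above the complex of the two partners. Next in line comes a 27.5 kcal/mol barrier at B3LYP/6-31G(d)//B3LYP-D3(BJ)/def2-SVP in the gas phase, in electronic energy, above the complex of the two partners. Then you meet a 28.2 kcal/mol barrier at PBE0-D3(BJ)/def2-SVP//B3LYP-D3(BJ)/def2-SVP in the gas phase, in electronic energy, above the complex of the two partners. Take the next name and you have a 31.9 kcal/mol barrier at ωB97X-D/def2-SVP//B3LYP-D3(BJ)/def2-SVP in the gas phase, in electronic energy, above the complex of the two partners. Keep that name, change the basis set, and you read a 34.0 kcal/mol barrier at ωB97X-D/def2-TZVP//B3LYP-D3(BJ)/def2-SVP in the gas phase, in electronic energy, above the complex of the two partners. The list of barriers closes with a 31.7 kcal/mol barrier at ωB97M-V/def2-TZVP//B3LYP-D3(BJ)/def2-SVP in the gas phase, in electronic energy, above the complex of the two partners.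

Now the reaction energies, in the same order of levels. You begin with a reaction energy of -41.0 kcal/mol at B3LYP-D3(BJ)/def2-SVP in the gas phase, in electronic energy, between the minima at the two ends of the path. Next stands a reaction energy of -42.5 kcal/mol at B3LYP/6-31G(d)//B3LYP-D3(BJ)/def2-SVP in the gas phase, in electronic energy, between the minima at the two ends of the path. The third entry is a reaction energy of -46.9 kcal/mol at PBE0-D3(BJ)/def2-SVP//B3LYP-D3(BJ)/def2-SVP in the gas phase, in electronic energy, between the minima at the two ends of the path. After that comes a reaction energy of -45.4 kcal/mol at ωB97X-D/def2-SVP//B3LYP-D3(BJ)/def2-SVP in the gas phase, in electronic energy, between the minima at the two ends of the path. The other basis set brings a reaction energy of -40.8 kcal/mol at ωB97X-D/def2-TZVP//B3LYP-D3(BJ)/def2-SVP in the gas phase, in electronic energy, between the minima at the two ends of the path. The calculation closes this list with a reaction energy of -43.0 kcal/mol at ωB97M-V/def2-TZVP//B3LYP-D3(BJ)/def2-SVP in the gas phase, in electronic energy, between the minima at the two ends of the path.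

And the shifts of the barrier against the geometry's own level? Take them one at a time. First, from B3LYP-D3(BJ)/def2-SVP to B3LYP/6-31G(d)//B3LYP-D3(BJ)/def2-SVP the barrier, counted from the complex of the two partners, moves by 0.4 kcal/mol, which counts as about the same; both barriers are in electronic energy in the gas phase. Next, from B3LYP-D3(BJ)/def2-SVP to PBE0-D3(BJ)/def2-SVP//B3LYP-D3(BJ)/def2-SVP the barrier, counted from the complex of the two partners, moves by 0.3 kcal/mol, which counts as about the same; both barriers are in electronic energy in the gas phase. Then, from B3LYP-D3(BJ)/def2-SVP to ωB97X-D/def2-SVP//B3LYP-D3(BJ)/def2-SVP the barrier, counted from the complex of the two partners, rises by 4.0 kcal/mol; both barriers are in electronic energy in the gas phase. With the other basis set, from B3LYP-D3(BJ)/def2-SVP to ωB97X-D/def2-TZVP//B3LYP-D3(BJ)/def2-SVP the barrier, counted from the complex of the two partners, rises by 6.1 kcal/mol; both barriers are in electronic energy in the gas phase. Finally, from B3LYP-D3(BJ)/def2-SVP to ωB97M-V/def2-TZVP//B3LYP-D3(BJ)/def2-SVP the barrier, counted from the complex of the two partners, rises by 3.8 kcal/mol; both barriers are in electronic energy in the gas phase.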